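`Fc1cccc([N:4]=[N+:6]=[N-:7])c1.CCO[C:1](C)=[CH2:8]`

Five atoms make up the ring I have to watch: N4, N6, N7, C1 and C8. Three are nitrogens of one molecule, two are carbons of the other. I write the step out as drawn: `Fc1cccc([N:4]=[N+:6]=[N-:7])c1.CCO[C:1](C)=[CH2:8]>>CCO[C@:1]1(C)[N:7]=[N:6][N:4](c2cccc(F)c2)[CH2:8]1`. I read the left side next. The azide `[N-:7]=[N+:6]=[N:4]c1cccc(F)c1` is a chain of three nitrogens on a benzene ring that also carries a fluorine. N4 holds that ring. N6 has the formal positive charge. N7 has the formal negative charge and sits at the free end of the chain. The fluorine stands meta to N4. The other molecule, `[CH2:8]=[C:1](C)OCC`, is an alkene. Its methylene end is C8. Its other alkene carbon, C1, bears a methyl group and an ethoxy group. On the right, in `CCO[C@@:1]1(C)[CH2:8][N:4](c2cccc(F)c2)[N:6]=[N:7]1`, the three nitrogens and the two carbons join in one ring. C1 there carries four different groups.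

As drawn, from left to right, this step is a 1,3-dipolar cycloaddition of an azide to an alkene.

Two bonds form: N4-C8 and N7-C1. So C8 ends up joined to the nitrogen with the benzene ring, and C1 to the free end of the chain. C8-C1 drops to a single bond. N4-N6 drops to a single bond. The ethoxy group, the methyl group and the fluorine are spectators in the drawing: no bond of theirs changes.

I fix my terms now. The setting, unless another is named: electronic energy, B3LYP-D3(BJ)/def2-SVP, the gas phase, with a barrier measured from the complex of the two partners. The bond orders are of Wiberg's kind, in the IAO basis and the charges are IAO charges.

The bonds to look at are N4-C8 and N7-C1. At 27% of the stretch of the path in which the bonds change, the electronic energy at B3LYP-D3(BJ)/def2-SVP in the gas phase is 22.5 kcal/mol above the complex of the two partners, with N4-C8 at 2.28 Å (bond order 0.19), N7-C1 at 2.38 Å (0.17).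

Where does the transition state lie? The transition state comes at 42% of the stretch of the path in which the bonds change. How high does it stand? The calculation gives a 24.3 kcal/mol barrier at B3LYP-D3(BJ)/def2-SVP in the gas phase, in electronic energy, above the complex of the two partners. Beside it stands a 29.0 kcal/mol barrier at ωB97M-V/def2-TZVP//B3LYP-D3(BJ)/def2-SVP in the gas phase, in electronic energy, above the complex of the two partners.

How far have the two forming bonds come there? The two forming bonds have made 34% of their change in bond order at the transition state, on average: by that measure (under 40% early, over 60% late) it is early; where it lies on the way, in per cent of the stretch, is another measure. Along the path the bonds change in one stage.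

I look at N4-C8 and N7-C1 once more. At 75% of the stretch of the path in which the bonds change, the electronic energy at B3LYP-D3(BJ)/def2-SVP in the gas phase is 11.3 kcal/mol above the complex of the two partners, with N4-C8 at 1.80 Å (bond order 0.75), N7-C1 at 1.84 Å (0.69). The path goes on beyond the point at 75% of that stretch: the energy there is still 32.3 kcal/mol above the minimum at the product end of the path. The calculation finds a reaction energy of -21.0 kcal/mol at B3LYP-D3(BJ)/def2-SVP in the gas phase, in electronic energy, between the minima at the two ends of the path.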